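The bonds to be made in `C[Si](C)(C)C[N:9]=[N+:6]=[N-:7].C/[CH:8]=[CH:2]\C=O>>C[Si](C)(C)C[N:9]1[N:6]=[N:7][C@H:2](C=O)[C@@H:8]1C` are N9-C8 and N7-C2. Nothing has to be broken outright: C8-C2 drops to a single bond, and N9-N6 drops to a single bond. In the azide, N9 bears the methylene group that links it to the trimethylsilyl group, N6 carries the formal positive charge and N7 the formal negative charge. On the other partner, C2 bears the aldehyde group and C8 the methyl group. As drawn, N9, N6, N7, C2 and C8 end up in a ring of five atoms.

The step drawn here, read from left to right, is a 1,3-dipolar cycloaddition of an azide to an alkene.

The saddle point and the minima on both sides were optimised at B3LYP-D3(BJ)/def2-SVP. At the saddle point the reacting atoms form a ring of five atoms, and the carbonyl group on C2 is s-cis, with its oxygen on the same side of its bond to C2 as the double bond C8-C2. Every other level in this discussion is a single point on those geometries. This case concerns one saddle point and names no level as right. How high is the barrier at each level, and how far apart do the values lie?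

The level is B3LYP-D3(BJ)/def2-SVP in the gas phase, the energies are given in electronic energy and a barrier is counted from the separated molecules, unless something else is named. For the level of the geometries themselves, the calculation arrives at a 9.0 kcal/mol barrier in electronic energy above the separated molecules at B3LYP-D3(BJ)/def2-SVP in the gas phase. The single point with the dispersion term left out yields an 18.2 kcal/mol barrier in electronic energy above the separated molecules at B3LYP/def2-SVP//B3LYP-D3(BJ)/def2-SVP in the gas phase. With that term kept and the basis set exchanged, the computed value is an 8.4 kcal/mol barrier in electronic energy above the separated molecules at B3LYP-D3(BJ)/6-31G(d)//B3LYP-D3(BJ)/def2-SVP in the gas phase. A change of functional on that basis set brings a 12.8 kcal/mol barrier in electronic energy above the separated molecules at M06-2X/6-31G(d)//B3LYP-D3(BJ)/def2-SVP in the gas phase. The same functional on a second basis set delivers a 17.7 kcal/mol barrier in electronic energy above the separated molecules at M06-2X/def2-TZVP//B3LYP-D3(BJ)/def2-SVP in the gas phase. The remaining single point presents a 15.3 kcal/mol barrier in electronic energy above the separated molecules at ωB97M-V/def2-TZVP//B3LYP-D3(BJ)/def2-SVP in the gas phase.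

Now the other end of the path, taken in the same sequence. The geometries' own level yields a -25.2 kcal/mol reaction energy in electronic energy between the separate, relaxed molecules of the two sides at B3LYP-D3(BJ)/def2-SVP in the gas phase. The two single points that open the series give a -18.0 kcal/mol reaction energy in electronic energy between the separate, relaxed molecules of the two sides at B3LYP/def2-SVP//B3LYP-D3(BJ)/def2-SVP in the gas phase and a -26.3 kcal/mol reaction energy in electronic energy between the separate, relaxed molecules of the two sides at B3LYP-D3(BJ)/6-31G(d)//B3LYP-D3(BJ)/def2-SVP in the gas phase. Next come a -33.7 kcal/mol reaction energy in electronic energy between the separate, relaxed molecules of the two sides at M06-2X/6-31G(d)//B3LYP-D3(BJ)/def2-SVP in the gas phase and a -27.0 kcal/mol reaction energy in electronic energy between the separate, relaxed molecules of the two sides at M06-2X/def2-TZVP//B3LYP-D3(BJ)/def2-SVP in the gas phase. The series closes with a -30.4 kcal/mol reaction energy in electronic energy between the separate, relaxed molecules of the two sides at ωB97M-V/def2-TZVP//B3LYP-D3(BJ)/def2-SVP in the gas phase.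

What separates each barrier from the one at the level of the geometries? The dispersion term comes up for review ahead of the other levels. At B3LYP-D3(BJ)/def2-SVP, in electronic energy, the D3(BJ) dispersion term lowers the barrier, counted from the separated molecules, by 9.2 kcal/mol. For the exchanged basis set, from B3LYP-D3(BJ)/def2-SVP to B3LYP-D3(BJ)/6-31G(d)//B3LYP-D3(BJ)/def2-SVP the barrier, counted from the separated molecules, moves by 0.6 kcal/mol: the two values count as about the same; both barriers are in electronic energy in the gas phase. For the change of functional, from B3LYP-D3(BJ)/def2-SVP to M06-2X/6-31G(d)//B3LYP-D3(BJ)/def2-SVP the barrier, counted from the separated molecules, rises by 3.8 kcal/mol; both barriers are in electronic energy in the gas phase. On the second basis set, from B3LYP-D3(BJ)/def2-SVP to M06-2X/def2-TZVP//B3LYP-D3(BJ)/def2-SVP the barrier, counted from the separated molecules, rises by 8.7 kcal/mol; both barriers are in electronic energy in the gas phase. For the remaining level, from B3LYP-D3(BJ)/def2-SVP to ωB97M-V/def2-TZVP//B3LYP-D3(BJ)/def2-SVP the barrier, counted from the separated molecules, rises by 6.3 kcal/mol; both barriers are in electronic energy in the gas phase.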